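Bonds to make and break, reading `C[C:5](=[CH2:7])[CH2:6][S@@:3](C)=[O:4]>>C[C:5]([CH2:7][O:4][S:3]C)=[CH2:6]`: C7-O4 has to form and C6-S3 has to break. As drawn, from left to right, this step is a [2,3]-sigmatropic rearrangement of an allylic sulfoxide or selenoxide (the Mislow-Evans type). 

Note to self, start with the reactant. `[CH2:7]=[C:5](C)[CH2:6][S@@:3](C)=[O:4]` is an allylic sulfoxide. Sulfur S3 carries three groups as drawn: a methyl group, the oxygen O4 on a drawn double bond, and the methylene carbon C6. S3 is also the one stereocentre marked in the drawing. C6 ties sulfur to the allyl unit: it is bonded to C5, and C5 bears a methyl group and the double bond to the terminal methylene C7. That methyl on C5 is the one substituent on the allyl chain. Reading along the reacting atoms gives the chain O4, S3, C6, C5, C7, so the two ends of the chain, O4 and C7, are the pair that have to join. Watch the attachment point: the allyl unit hangs on sulfur through C6 on the left and on oxygen through C7 on the right. Three further bonds change as drawn: C5-C6 rises to a double bond, C7-C5 drops to a single bond, and S3-O4 drops to a single bond. At the saddle point the reacting atoms form a ring of five atoms. The methyl groups on S3 and C5 stay out of the list of changing bonds. The product, `[CH2:6]=[C:5](C)[CH2:7][O:4][S:3]C`, is a sulfenate ester: new in it are the C7-O4 bond and the terminal double bond at C6, and S3 has the methyl group and O4 as its two neighbours.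

The geometries come from B3LYP-D3(BJ)/def2-SVP; the barriers, electronic energies in the gas phase, count from the reactant at its lowest located minimum. Between B3LYP-D3(BJ)/def2-SVP and ωB97M-V/def2-TZVP this step's barrier moves by +13.5 kcal/mol: from 15.2 kcal/mol to 28.7 kcal/mol. Over 99 steps of the class, computed alike, that change has a median of +12.1 kcal/mol; its middle eight tenths run from +7.3 kcal/mol to +13.6 kcal/mol: this step lies inside that span. For a next step of this class computed alike: add the class's median to the barrier at B3LYP-D3(BJ)/def2-SVP and allow for 4.8 kcal/mol: in eight of ten or more of these steps the sum lay that near the barrier at ωB97M-V/def2-TZVP. This step's own sum, 27.3 kcal/mol, misses its barrier at ωB97M-V/def2-TZVP by 1.4 kcal/mol: within the allowance; with nothing added the two barriers lie 13.5 kcal/mol apart; this step is itself among the 99 steps counted.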